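`c1ccc([C:10]([CH:2]=[C:3]=[O:7])=[O:8])cc1.Cl[C:5]#[CH:6]>>Cl[c:5]1[o:8][c:10](-c2ccccc2)[cH:2][c:3](=[O:7])[cH:6]1`

`Cl[C:10]([CH:2]=[C:3]=[O:7])=[O:8].Cl[C:5]#[CH:6]>>Cl[c:10]1[cH:2][c:3](=[O:7])[cH:6][c:5](Cl)[o:8]1`

The two reactions drawn here belong to one class: read from left to right, each is a [4+2] cycloaddition of an alpha-oxoketene with an alkyne to a 4H-pyran-4-one.

The one change between the phenyl member and the chloro member: the group on C10, a phenyl ring in the first, a chlorine atom in the second. Each alpha-oxoketene is a chain of three carbons. C10 carries that group and the carbonyl oxygen O8; C2 bears a hydrogen and links C10 to C3; C3 is the ketene carbon, double-bonded to C2 and to O7. The alkyne partner is the same in both: chlorine on C5, hydrogen on C6, a triple bond between them.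

Two bonds form in both reactions, O8-C5 and C3-C6, and as drawn nothing breaks. O8-C10 drops to a single bond, C2-C3 drops to a single bond, C10-C2 rises to a double bond, and C5-C6 goes from triple to double. The changed group stands on C10, next to O8, which is one end of the new O8-C5 bond. C10 takes on no new partner, though both its bonds in the chain change order.

Each product is a six-membered ring with one oxygen in it. C3 carries the carbonyl oxygen O7, C5 keeps its chlorine, and C10, on the other side of O8, keeps its group, which gives the chloro member's product two chlorines.

Every barrier below is an electronic energy at B3LYP-D3(BJ)/def2-SVP; for either member a barrier is the height above the separated molecules; the geometries come from the gas phase for both media; at 1.0 kcal/mol or less a gap counts as too close to call.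

In the gas phase the barrier is 15.0 kcal/mol for the phenyl member and 16.2 kcal/mol for the chloro member; the phenyl member's is the lower by 1.2 kcal/mol.

In a conductor-like polarizable continuum model of acetonitrile the calculation gives 17.5 kcal/mol for the phenyl member and 16.0 kcal/mol for the chloro member: the two lie 1.5 kcal/mol apart, and the chloro member has the lower barrier.

With the change of medium the phenyl member's barrier moves by +2.5 kcal/mol and the chloro member's by -0.2 kcal/mol; the chloro member's barrier less the phenyl member's makes a gap of +1.2 kcal/mol before the change and of -1.5 kcal/mol after, a move of 2.7 kcal/mol.

For the 299 pairs counted in this class, which 216 reactions make up, 2.6 kcal/mol is the median size of a barrier's move and 0.4 kcal/mol that of a gap's; eight of ten gaps move by 0.7 kcal/mol or less; 196 of the pairs have a gap that is called in the gas phase: in the conductor-like model of acetonitrile the order is kept in 170 of these, turned round in 2 and too close to call in 24; this pair is among those counted.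

As for a further pair of this class, the estimate of the gap in the conductor-like model of acetonitrile is the gap in the gas phase, to within 0.7 kcal/mol in eight cases of ten; the barriers themselves move at least twice as far: 2.6 kcal/mol in the median against 0.4 kcal/mol; how true the continuum model is lies outside these numbers.

Here the gap moves by 2.7 kcal/mol, which is beyond the allowance of 0.7 kcal/mol; and the order is turned round: the lower barrier is the phenyl member's in the gas phase and the chloro member's in the conductor-like model of acetonitrile.

How often such an estimate holds was counted on some computed cases of the class; for further cases it may hold less often.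

Outside that comparison, on the same geometries, the more reliable ωB97M-V/def2-TZVP gives gas-phase barriers of 22.8 kcal/mol for the phenyl member and 24.0 kcal/mol for the chloro member.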